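What could the forecaster see? The two structures, the bonds that change, the level and the medium; what it could not see was any number from the calculation. You have the same drawing in front of you: `CC[C:8]1=[CH:7][CH:2]=[CH:6]C1.O=[N+]([O-])[C:4]#[C:5]C(F)(F)F>>CC[C@:8]12C[C@H:6]([CH:2]=[CH:7]1)[C:4]([N+](=O)[O-])=[C:5]2C(F)(F)F`.

As drawn, from left to right, this step is a Diels-Alder reaction with an alkyne as the dienophile.

Partner A is `CC[C:8]1=[CH:7][CH:2]=[CH:6]C1`, which bears C2, C6, C7 and C8, and partner B is `O=[N+]([O-])[C:4]#[C:5]C(F)(F)F`, which bears C4 and C5.

Read the labels with me. In partner A a five-membered ring carries the ethyl group on C8, and the diene unit runs from C8 through C7 and C2 to C6. In partner B the triple bond joins C4, which bears the nitro group, to C5, which bears the trifluoromethyl group. Which bonds change? Two bonds form, C8-C5 and C6-C4. C7-C2 rises to a double bond, while C8-C7 and C2-C6 drop to a single bond and C5-C4 drops from a triple to a double bond.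

What can you reason from there? The forecaster reasoned that the ring would lock the diene unit in its reactive shape. The forecaster argued that the nitro and trifluoromethyl groups would make the alkyne strongly electron-poor. Such a pairing should give a transition state that stands early on the path with its forming bonds still long. The two new bonds were not expected to form evenly. The forecaster judged C6 to be the diene end with the larger share of donor character and mistook C4 for the most electron-deficient point of the alkyne, though the nitro group makes the far carbon, C5, the electrophilic end. On that mistaken premise, C6-C4 should be the shorter contact at the transition state. The forecaster thought the pairing of C8 and C5 electronically less favourable, on the same premise, and burdened by the ethyl and trifluoromethyl groups, and it reasoned that C8-C5 should stay clearly longer. The forecaster inferred one figure for the barrier from the activation, the early character and the penalty at the ethyl-bearing end.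

Turn now to the calculation. On the energies, the level is ωB97M-V/def2-TZVP//B3LYP-D3(BJ)/def2-SVP in the gas phase, the energies are given in electronic energy and a barrier is counted from the separated molecules, unless something else is named. How many stages does the path have? The path has a single stage. The step comes with a reaction energy that comes to -58.8 kcal/mol between the separate, relaxed molecules of the two sides, in electronic energy at ωB97M-V/def2-TZVP//B3LYP-D3(BJ)/def2-SVP in the gas phase. And the climb to the transition state? The computed profile has a 2.5 kcal/mol barrier above the separated molecules, in electronic energy at ωB97M-V/def2-TZVP//B3LYP-D3(BJ)/def2-SVP in the gas phase. The blind forecast of 12.0 kcal/mol for the barrier in electronic energy above the separated molecules at ωB97M-V/def2-TZVP//B3LYP-D3(BJ)/def2-SVP in the gas phase was 9.5 kcal/mol too high.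

What does it cost to bend the partners into shape? The electronic distortion energy of partner B at B3LYP-D3(BJ)/def2-SVP in the gas phase, 11.4 kcal/mol, is larger than that of partner A, 9.2 kcal/mol. Against that cost stands an electronic interaction energy of -23.8 kcal/mol between the two distorted partners at the transition state at B3LYP-D3(BJ)/def2-SVP in the gas phase.

Next, the two forming bonds. The optimised structure has C8-C5 at 2.45 Å at the transition state. The forecast of 2.52 Å for C8-C5 was 0.07 Å too long, which counts as a hit. At the other end of the diene unit, the transition state has C6-C4 at 2.28 Å. The forecast of 2.18 Å for C6-C4 was 0.10 Å too short, which counts as a hit. C6-C4 at the transition state, 2.28 Å, is shorter than C8-C5, 2.45 Å. For scale, the product end of the path carries C8-C5 at 1.56 Å at the product end of the path and C6-C4 at 1.53 Å.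

Now look at the electrons. For what comes next, by bond order is meant the Wiberg bond order in the IAO basis, by charge the IAO charge, at B3LYP-D3(BJ)/def2-SVP. How much charge has crossed between the partners? Partner A has given up 0.27 e of charge at the transition state, and partner B has taken up 0.27 e of charge at the transition state. Inside partner A the transition state shows a C7-C2 bond order of 1.33 at the transition state, a C8-C7 bond order of 1.50 and a C2-C6 bond order of 1.52. Inside partner B it shows a C5-C4 bond order of 2.42. Between the partners stand a C8-C5 bond order of 0.21 and a C6-C4 bond order of 0.25. How far have these two come? C8-C5 has made 21% of its change in bond order, and C6-C4 has made 24% of its change in bond order. On average the two forming bonds stand at 23% of their change in bond order. Where on the path does that put the transition state? The blind forecast that the transition state would be early holds: this is an early transition state.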